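The bonds to make and break can be read from the drawing: `C[CH2:3]ON.[O:4]=[CH2:9]>>C[CH:3](ON)[CH2:9][OH:4]`. C3-C9 forms, O4-H3 forms, C3-H3 breaks and C9-O4 drops to a single bond. In this step, as in every member of its class, a carbon-carbon bond forms, a hydrogen-oxygen bond forms, a carbon-hydrogen bond breaks and a carbon-oxygen double bond becomes a single bond; the members are steps that start from two molecules, all from a public data set and recomputed here. For the class it counts which bonds change and which of them share an atom, nothing else in the molecules; no member has more than 10 non-hydrogen atoms.

One molecule, `C[CH2:3]ON`, is a two-carbon chain. C3 is its methylene carbon: it bears the methyl group, the oxygen of an aminooxy group and two hydrogens, and H3 is one of those two. The amino nitrogen hangs on that oxygen at the end of the chain. The other molecule, `[O:4]=[CH2:9]`, is formaldehyde: C9 bears two hydrogens and is joined by a double bond to O4, and it has no other heavy atoms. Both molecules are neutral and open-chain as drawn.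

H3 passes from C3 to the carbonyl oxygen, and C9 takes its place on C3, joining the two molecules. At the saddle point C3, C9, O4 and H3 form a ring of four atoms. In the product, `C[CH:3](ON)[CH2:9][OH:4]`, O4 and H3 make a hydroxyl group on C9, which bears that group, C3 and two hydrogens. C3 now bears the methyl group, the aminooxy oxygen, C9 and one hydrogen, four different groups.

The two barriers are taken from the separated molecules; one level serves throughout, B3LYP-D3(BJ)/def2-SVP, for geometries and harmonic frequencies too; free energies are for ideal gases at 1 atm each, 298.15 K; in this class two molecules meet at the saddle point. A free energy of activation holds more than the electronic barrier: the changes in zero-point energy and thermal enthalpy, and the entropy change times minus the temperature. +10.3 kcal/mol: that is the correction of this step, whose barrier is 71.9 kcal/mol in electronic energy and 82.2 kcal/mol in free energy. At the saddle point the two partners travel and tumble as one body; the free motion that is lost shows in the entropy term, +11.7 kcal/mol by itself. Counted over 86 of the class's steps, the correction has a median of +9.3 kcal/mol; the middle four fifths reach from +7.4 kcal/mol to +10.7 kcal/mol; the step told here lies inside that range. An estimate for a further step of the class: its electronic barrier and 9.3 kcal/mol on top, give or take 1.9 kcal/mol; at least four counted steps in five bear that out. This step's own sum, 81.2 kcal/mol, misses the computed 82.2 kcal/mol by 1.0 kcal/mol: inside the margin.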